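What happens to the formyl group in this step, and how high is the barrier?

Start with the drawing: `C/[C:7](=[CH:8]/[C:2](c1ccc(C(F)(F)F)cc1)=[O:9])[O:5][CH:6]=O>>C[C:7](/[CH:8]=[C:2](/c1ccc(C(F)(F)F)cc1)[O:9][CH:6]=O)=[O:5]`.

On the left-hand side, C2 carries the phenyl ring with its para trifluoromethyl group and is double-bonded to O9. Next to it stands C8, which has one hydrogen and a double bond to C7. C7 carries a methyl group and O5, and O5 is joined to C6, the carbon of a formyl group. So a chain of five atoms runs O5, C7, C8, C2, O9, with an oxygen at each end, and the formyl group sits on one of those two oxygens.

On the right-hand side the chain reappears with the formyl group at its other end: C6 is joined to O9, and O5 has become the ketone oxygen on C7, next to the methyl group.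

Now read the change bond by bond. At C6 one bond to oxygen forms and one breaks, and C6 keeps its hydrogen and its own double-bonded oxygen. Along the chain the double bonds change places: the left side has them at O9-C2 and C8-C7, the right side at C2-C8 and C7-O5. The substituted phenyl ring stays on C2 and the methyl group stays on C7, and neither takes part in a bond that changes. No carbon-carbon bond forms or breaks, and no atom is gained or lost, so reactant and product are isomers. The step is the transfer of one formyl group between two oxygens of one molecule.

That leaves the question of height.

Each number in a solvent rests on single points at the gas-phase geometries, in electronic energy at B3LYP-D3(BJ)/def2-SVP, and is set against the gas phase; the barrier is counted from the minimum at the reactant end of the path; up to 0.5 kcal/mol counts as about the same.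

For this transfer the calculation finds a barrier of 10.5 kcal/mol in the gas phase.

In the conductor-like model acetonitrile leaves the barrier unchanged to the tenth of a kcal/mol and toluene leaves it unchanged to the tenth of a kcal/mol: both count as about the same as in the gas phase.

In SMD acetonitrile lowers the barrier by 0.3 kcal/mol and toluene lowers it by 0.4 kcal/mol: both count as about the same as in the gas phase.

For each solvent the two continuum models, the conductor-like one and SMD, give barriers within 0.5 kcal/mol of each other.

The charges are IAO charges.

The labelled atoms are the carbons C2, C6, C7 and C8 and the oxygens O5 and O9, and at them O9-C6 forms, O5-C6 breaks, C2-C8 rises to a double bond, C7-O5 rises to a double bond, O9-C2 drops to a single bond and C8-C7 drops to a single bond.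

Signs aside, the labelled atoms bear about as much charge at the transition state as at the reactant end of the path.

Take 100 steps computed alike whose labelled atoms bear about as much charge, signs aside, at the transition state: acetonitrile in the conductor-like model lowers the barrier in 46 of them, leaves it about the same in 36 and raises it in 18; this step is among the 36 with about the same barrier; in SMD acetonitrile leaves this step's barrier about the same.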